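In `N#CC[N:6]=[N+:4]=[N-:9]` the three nitrogens N6, N4 and N9 stand in a row. N6 carries a methylene group that bears a cyano group, and N9 is the free end. In `[CH2:3]=[CH:8][N+](=O)[O-]` the nitro group sits on C8, while C3 is an unsubstituted methylene end. The product `N#CC[N:6]1[N:4]=[N:9][CH2:3][C@H:8]1[N+](=O)[O-]` contains a ring of five atoms in which N6-C8 and N9-C3 are the new bonds, and C8-C3 and N6-N4 each drop to a single bond. The carbon with the nitro group thus ends up next to the nitrogen with the cyanomethyl group.

How high should the climb be? The forecaster reasoned that the filled orbital of the azide is weighted toward N6 and the empty orbital of the alkene toward C3. It reasoned that the pairing asked for here is therefore the mismatched one, which should cost extra energy. The cyanomethyl group was expected to make the azide a poorer nucleophile and so to add to the climb. The forecaster thought that azides add sluggishly to alkenes, and that the nitro group would take part of that back.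

How far down should the product lie? The forecaster argued that two single bonds replace a carbon-carbon pi bond and the extended pi system of the azide, which should release energy. It expected the nitro group to give up its conjugation with the alkene, and it reasoned that this would trim the release.

Before any energy, the convention: the level is ωB97M-V/def2-TZVP//B3LYP-D3(BJ)/def2-SVP in the gas phase and the energies are given in electronic energy, unless something else is named; a barrier is counted from the separated molecules. At the saddle point the calculation finds a 16.8 kcal/mol barrier in electronic energy above the separated molecules at ωB97M-V/def2-TZVP//B3LYP-D3(BJ)/def2-SVP in the gas phase. On the height of the step, the blind forecast of 21.0 kcal/mol for the barrier in electronic energy above the separated molecules at ωB97M-V/def2-TZVP//B3LYP-D3(BJ)/def2-SVP in the gas phase was 4.2 kcal/mol too high. The two sides of the reaction are separated by a -33.7 kcal/mol reaction energy in electronic energy between the separate, relaxed molecules of the two sides at ωB97M-V/def2-TZVP//B3LYP-D3(BJ)/def2-SVP in the gas phase. The blind forecast of -24.0 kcal/mol for the reaction energy in electronic energy between the separate, relaxed molecules of the two sides at ωB97M-V/def2-TZVP//B3LYP-D3(BJ)/def2-SVP in the gas phase was 9.7 kcal/mol too high.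

What does the same saddle point cost in other kinds of energy? With the vibrations at rest included, going from electronic energy to electronic energy with zero-point energy at B3LYP-D3(BJ)/def2-SVP in the gas phase raises the barrier, counted from the separated molecules, by 1.3 kcal/mol. Next, going from electronic energy to enthalpy at B3LYP-D3(BJ)/def2-SVP in the gas phase moves the barrier, counted from the separated molecules, by 0.6 kcal/mol, which counts as about the same. The free energy is another matter: going from electronic energy to free energy (harmonic, 1 atm) at B3LYP-D3(BJ)/def2-SVP in the gas phase raises the barrier, counted from the separated molecules, by 14.1 kcal/mol.

Which standard state is meant? A free energy for a dissolved species refers to unit molar concentration, whereas the gas convention refers to unit atmospheric pressure. For the molar state the computed value is a 28.9 kcal/mol barrier in free energy (harmonic, 1 M) above the separated molecules at ωB97M-V/def2-TZVP//B3LYP-D3(BJ)/def2-SVP in the gas phase.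

What remains is the treatment of the low modes, which leaves a 31.4 kcal/mol barrier in free energy (low modes after Grimme, 1 atm) above the separated molecules at ωB97M-V/def2-TZVP//B3LYP-D3(BJ)/def2-SVP in the gas phase.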